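Read the groups on and next to the reacting atoms straight off the structures as drawn: `Fc1cccc(/[CH:9]=[S+:1]/[O-:8])c1.CS[CH:4]=[CH2:7]>>CS[C@H:4]1[O:8][S:1][C@H:9](c2cccc(F)c2)[CH2:7]1`. As drawn, from left to right, this step is a 1,3-dipolar cycloaddition of a sulfine (a thiocarbonyl oxide) to an alkene. What is the first molecule, then? In `[O-:8]/[S+:1]=[CH:9]/c1cccc(F)c1` you have a chain of three atoms: C9, S1 and O8. C9 is doubly bonded to S1, and S1 is singly bonded to O8. S1 carries the formal plus charge and O8 the formal minus charge. C9 bears one hydrogen and a fluorophenyl ring, with the fluorine meta to C9. And the second molecule? In `[CH2:7]=[CH:4]SC`, C4 and C7 share a double bond. C4 bears one hydrogen and a methylthio group, whose sulfur is joined directly to C4. C7 is a methylene end with two hydrogens and no other group. Which atoms meet? Pair the ends of the chain with the ends of the double bond as the labels say: C9 with C7, and O8 with C4. Two bonds form, C9-C7 and O8-C4. C9-S1 drops to a single bond, and C7-C4 drops to a single bond. At the saddle point the reacting atoms form a ring of five atoms, and its shape is exo. What is new in the product, `CS[C@@H:4]1[CH2:7][C@@H:9](c2cccc(F)c2)[S:1][O:8]1`? You now have a five-membered ring, and the formal charges are gone. C4 bears O8 next to its methylthio group, C9 bears C7 next to its fluorophenyl ring, and both C4 and C9 are stereocentres. Geometries from B3LYP-D3(BJ)/def2-SVP; on them electronic energies in the gas phase, barriers from the complex of the two partners. The two molecules first bind to a complex that lies 11.6 kcal/mol below them at B3LYP-D3(BJ)/def2-SVP; from the separated molecules the saddle point stands at 1.7 kcal/mol: the barriers here count from the complex, where the climb starts. The depth of the complex is no sharp number here: in a double-zeta basis close partners borrow each other's basis functions, and that lowers both the complex and the transition state by a few kcal/mol against the separated molecules. +3.4 kcal/mol: by so much this step's barrier moves from B3LYP-D3(BJ)/def2-SVP, 13.3 kcal/mol, to B3LYP-D3(BJ)/def2-TZVP, 16.7 kcal/mol. For that change the class's median is +5.7 kcal/mol over 450 steps computed alike; eight of ten lie between +4.5 kcal/mol and +6.9 kcal/mol; this step lies under the lower end of that span. In eight of ten or more of these steps the class's median, added to the barrier at B3LYP-D3(BJ)/def2-SVP, gave the barrier at B3LYP-D3(BJ)/def2-TZVP to within 1.2 kcal/mol: on a next step of the class computed alike allow for that much. For this step the sum is 19.0 kcal/mol and the barrier at B3LYP-D3(BJ)/def2-TZVP 16.7 kcal/mol: 2.3 kcal/mol apart, outside the allowance; without the median added the miss is 3.4 kcal/mol; this step is itself among the 450 steps counted.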